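Start with what you can read off the drawing, the groups on and next to the reacting atoms: `C[C:6](Cl)=[C:9]=O.CC(C)[C:5](C)=[C:4]=O>>CC(C)[C@@:5]1(C)[C:9](=O)[C@:6](C)(Cl)[C:4]1=O`. As drawn, from left to right, this step is a [2+2] cycloaddition of two ketenes to a cyclobutane-1,3-dione. What does each molecule bring? The chlorinated ketene carries a methyl group and a chlorine atom on C6, and C6 is double-bonded to C9, the carbon that bears the oxygen. The other ketene carries a methyl group and an isopropyl group on C5, and C5 is double-bonded to C4, which bears the oxygen of that molecule. Which atoms join? C6 bonds to C4, and C9 bonds to C5: these are the two new bonds, and each links a substituted carbon of one molecule to the carbonyl carbon of the other. C6-C9 drops to a single bond, and C5-C4 drops to a single bond. What do you get? You get a four-membered ring with the atoms in the order C5, C9, C6, C4, where the carbonyl carbons C9 and C4 alternate with C5 and C6. Both C5 and C6 are stereocentres, and the drawing gives each a defined configuration. Barriers are told in electronic energy, at B3LYP-D3(BJ)/def2-SVP; nothing was optimised in a solvent model: the gas-phase geometries are kept, and the energy in such a model is computed on them as they are; as its zero a barrier has the separated molecules. For this step the calculation gives a barrier of 15.9 kcal/mol in the gas phase and of 14.7 kcal/mol in a conductor-like polarizable continuum model of toluene; that makes a shift of -1.2 kcal/mol. Among the steps counted for the class, 51 in all, the shifts centre on a median of -2.5 kcal/mol, with eight of ten inside -3.5 kcal/mol to -1.7 kcal/mol; this step is not one of the counted; it lies above that span. When a further step of the class is taken up, take 2.5 kcal/mol off its barrier in the gas phase to estimate the one in the conductor-like model of toluene; that estimate has a margin of 1.0 kcal/mol, the farthest that the span runs from its median; no error of a continuum model is in that margin, only the spread of the shift. Taking this step as the case, 15.9 kcal/mol less 2.5 kcal/mol is 13.4 kcal/mol, beside 14.7 kcal/mol computed in the conductor-like model of toluene, a distance of 1.3 kcal/mol, outside the margin; without the 2.5 kcal/mol of the rule the gap is 1.2 kcal/mol, the smaller of the two: here the 2.5 kcal/mol takes the estimate further off.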